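`C[c:11]1[n:7][n:4][cH:9][n:8][n:2]1.[CH:5]#[CH:10]>>C[C@@:11]12[N:7]=[N:4][C@@H:9]([N:8]=[N:2]1)[CH:10]=[CH:5]2`

`C[c:11]1[n:7][n:4][cH:9][n:8][n:2]1.Cl[C:5]#[CH:10]>>C[C@:11]12[N:7]=[N:4][C@H:9]([N:8]=[N:2]1)[CH:10]=[C:5]2Cl`

The two reactions drawn here belong to one class: read from left to right, each is a Diels-Alder reaction of an azine with an alkyne.

The hydrogen member and the chloro member share one azine, a methyl-substituted tetrazine. Its six-membered ring runs C11, N7, N4, C9, N8, N2 and holds four nitrogen atoms and two carbon atoms. C11 carries the methyl group and C9 a hydrogen atom, and these two carbons stand opposite each other in the ring. The partner in each member is a two-carbon alkyne with the triple bond C5-C10. In both members C11-C5 forms and C9-C10 forms, so the alkyne bridges the two ring carbons; no bond of the drawing breaks. Within the former ring, C11-N2, C11-N7, N8-C9 and N4-C9 each drop to a single bond, and N2-N8 and N7-N4 each rise to a double bond, while C5-C10 drops to a double bond. The one change between the members is the group on C5: hydrogen in the hydrogen member, where the alkyne is acetylene, and chlorine in the chloro member, where it is chloroacetylene. That group stands directly on a reacting atom, the alkyne carbon that bonds to C11, and C10 carries hydrogen in both. Each product is a bicyclic molecule with bridgeheads C11 and C9, joined by three two-atom bridges: N7-N4, N2-N8 and C5-C10.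

The geometries come from B3LYP-D3(BJ)/def2-SVP for both levels; either member's barrier starts from the separated molecules; every barrier below is an electronic energy in the gas phase; at 1.0 kcal/mol or less a gap counts as too close to call.

At B3LYP-D3(BJ)/def2-SVP the calculation gives 14.2 kcal/mol for the hydrogen member and 15.7 kcal/mol for the chloro member: the hydrogen member has the lower barrier, by 1.5 kcal/mol.

The hydrogen member comes to a barrier of 16.5 kcal/mol at B3LYP-D3(BJ)/def2-TZVP, the chloro member to one of 18.4 kcal/mol, a gap of 1.9 kcal/mol with the hydrogen member as the lower.

The change from B3LYP-D3(BJ)/def2-SVP to B3LYP-D3(BJ)/def2-TZVP moves the hydrogen member's barrier by +2.3 kcal/mol and the chloro member's by +2.7 kcal/mol; the gap between the two, counted as the chloro member's barrier less the hydrogen member's, changes from +1.5 kcal/mol to +1.9 kcal/mol, by 0.4 kcal/mol.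

Among 100 counted pairs that 84 reactions of the class form, 2.8 kcal/mol is the median size of a barrier's move and 0.3 kcal/mol that of a gap's; eight of ten gaps move by 0.8 kcal/mol or less; taken over the 46 pairs whose gap is called at B3LYP-D3(BJ)/def2-SVP: the same order at B3LYP-D3(BJ)/def2-TZVP in 37, the other order in none, too close to call in 9; this pair is among those counted.

If a further pair of this class is in question, the gap at B3LYP-D3(BJ)/def2-TZVP is usually found within 0.8 kcal/mol of the gap at B3LYP-D3(BJ)/def2-SVP; a barrier by itself moves by 2.8 kcal/mol in the median, at least twice as far as a gap (0.3 kcal/mol); none of these numbers says how accurate either level is.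

With 0.4 kcal/mol, the move of this pair's gap lies within the allowance of 0.8 kcal/mol; and the order stands: the lower barrier is the hydrogen member's at B3LYP-D3(BJ)/def2-SVP and at B3LYP-D3(BJ)/def2-TZVP.

How often such an estimate holds was counted on some computed cases of the class; for further cases it may hold less often.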